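`CC(C)(C)O[C@:1](Oc1ccccc1)([N@@H+:3]1C[C@@H]2CC[C@H](c3cccc(C(F)(F)F)c3)[C@@H]2C1)[O-:2].c1cc[nH:11][c:9](c1)=[O:7]`

A: The bonds to make are O2-H11 and H3-O7, and the bonds to break are N3-H3 and N11-H11, in `CC(C)(C)O[C@:1](Oc1ccccc1)([N@@H+:3]1C[C@@H]2CC[C@H](c3cccc(C(F)(F)F)c3)[C@@H]2C1)[O-:2].c1cc[nH:11][c:9](c1)=[O:7]>>C1[C@H]2[C@@H](c3cc(C(F)(F)F)ccc3)CC[C@H]2C[N:3]1[C@:1](OC(C)(C)C)(Oc1ccccc1)[OH:2].c1cc[c:9]([n:11]c1)[OH:7]`.

B: What sits on those atoms?

A: C1 bears O2, N3, a tert-butoxy group and a phenoxy group. O2 carries the negative formal charge and N3 the positive one, and H3 stands on N3. In the substrate, two five-membered rings are fused, and one of them bears an aryl group with a trifluoromethyl group on it. In the pyridone, H11 stands on N11, and N11 is bonded to C9, which bears O7 as a carbonyl oxygen. The drawing shows a proton relay by way of 2-pyridone that turns a zwitterionic tetrahedral adduct into the neutral one.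

B: At the transition state, which hydrogen sits nearer its new oxygen? And how long are N3-H3 and N11-H11 there?

A: The reactant has N3-H3 at 1.05 Å at the reactant end of the path and N11-H11 measuring 1.05 Å at the reactant end. Between the two bonds that break, N3-H3 at the saddle point, 1.11 Å, is shorter than N11-H11, 1.37 Å. Between the two new bonds, O2-H11 at the transition state, 1.14 Å, is shorter than H3-O7, 1.45 Å.

B: And in the product?

A: The product has an O2-H11 distance of 0.99 Å in the path's last minimum and H3-O7 measuring 1.00 Å at the path's product end.

B: Lengths are one measure. What is the other?

A: Here, GFN2-xTB yielded the bond orders, of Wiberg's kind. The transition state has a bond order of 0.52 for O2-H11 at the transition state and a bond order of 0.22 for H3-O7. The two bonds that break show a bond order of 0.67 for N3-H3 and a bond order of 0.34 for N11-H11.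

B: O7-C9 is drawn double in the pyridone and single in the product, and C1-O2 is drawn single on both sides. What do those two look like at the saddle point?

A: That structure has a bond order of 1.12 for C1-O2 in the transition state and a bond order of 1.37 for O7-C9.

B: How high is the barrier, and what is the reaction energy?

A: For the energies, gas-phase electronic energy is meant, measured from the minimum at the start of the path, if nothing else is said; at the start of the path the molecules lie together as one complex. Behind both energies and geometries stands a neural network potential named OrbMol v2. The step has a 6.0 kcal/mol barrier. For the step as a whole there is a reaction energy of -0.4 kcal/mol, from start to end of the path, with the products together as one complex. The path started from one starting conformer. The potential mimics ωB97M-V with def2-TZVPD. The energy of the saddle point was lowered by three tenths of a kcal/mol, to agree with DFT on similar steps.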